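`C/[N+:9]([CH2-:3])=[CH:8]/C.COC[CH:7]=[CH2:6]`

Two bonds have to be made here, C8-C7 and C3-C6, and you can see both in `C/[N+:9]([CH2-:3])=[CH:8]/C.COC[CH:7]=[CH2:6]>>COC[C@H:7]1[C@@H:8](C)[N:9](C)[CH2:3][CH2:6]1`. Does any bond have to break outright? As drawn, none does: C8-N9 drops to a single bond and C7-C6 drops to a single bond. The dipole `[CH2-:3]/[N+:9](C)=[CH:8]\C` brings C3, N9 and C8, the alkene brings C6 and C7, and the new ring has five atoms.

Now the one change. In this member the alkene is `[CH2:6]=[CH:7]COC`, with a methoxymethyl group on C7; in the other it is `[CH2:6]=[CH:7]C(F)(F)F`, with a trifluoromethyl group on C7. The dipole stays as it was. Where does that group sit relative to the reacting atoms? Directly on one of them: C7 is the alkene carbon where C8-C7 forms, and C3-C6 forms at its neighbour C6.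

You have three questions, then. What does the swap do to the barrier? What happens at C8-C7, the bond on the substituted carbon? And what happens at C3-C6, one atom further off?

Start with energy, and with its terms: the setting, unless another is named: electronic energy, ωB97M-V/def2-TZVP//B3LYP-D3(BJ)/def2-SVP, the gas phase, with a barrier measured from the separated molecules. The calculation finds that going from the trifluoromethyl member to the methoxymethyl member raises the barrier in electronic energy above the separated molecules at ωB97M-V/def2-TZVP//B3LYP-D3(BJ)/def2-SVP in the gas phase by 4.5 kcal/mol, from -3.5 kcal/mol to 1.0 kcal/mol.

Next, the transition states. For what comes now, by bond order is meant the Wiberg bond order in the IAO basis, by charge the IAO charge, at B3LYP-D3(BJ)/def2-SVP. Where do they lie on the path? The transition state is early in both members.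

The group stands on C7. The next bond to ask about is C8-C7. How long is it at each saddle point? C8-C7 at the transition state of the trifluoromethyl member, 2.63 Å, is longer than that bond at the transition state of the methoxymethyl member, 2.48 Å. And C3-C6, at the other alkene carbon? The two members are about the same in the C3-C6 distance, the charge on C8 and the charge on C3, all at the transition state.

Take one member at a time. C8-C7 at the transition state of the methoxymethyl member, 2.48 Å, and C3-C6, 2.46 Å, are about the same, and C3-C6 and C8-C7 are about equally far along at the transition state of the methoxymethyl member. Turning to the trifluoromethyl group, C3-C6 at the transition state of the trifluoromethyl member, 2.47 Å, is shorter than C8-C7, 2.63 Å.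

What about charge on the alkene carbons? Take C7, the carbon that bears the group: the charge on C7 at the transition state of the trifluoromethyl member, -0.26 e, is more negative than that at the transition state of the methoxymethyl member, -0.19 e. At C6, the charge on C6 at the transition state of the trifluoromethyl member, -0.28 e, is more positive than that at the transition state of the methoxymethyl member, -0.32 e.

Past the saddle point lie the products `COC[C@@H]1CCN(C)[C@@H]1C` and `C[C@H]1[C@@H](C(F)(F)F)CCN1C`, and for these the calculation has that the reaction energy in electronic energy between the separate, relaxed molecules of the two sides at ωB97M-V/def2-TZVP//B3LYP-D3(BJ)/def2-SVP in the gas phase for the trifluoromethyl member, -73.0 kcal/mol, is lower than that for the methoxymethyl member, -70.7 kcal/mol. A second set of barriers comes from the geometry calculation itself: the barrier in electronic energy above the separated molecules at B3LYP-D3(BJ)/def2-SVP in the gas phase for the methoxymethyl member, -2.2 kcal/mol, is higher than that for the trifluoromethyl member, -7.7 kcal/mol.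

And the C8-C7 distance at the transition state, how does it go with the barrier?

In this pair the lower barrier in electronic energy above the separated molecules at ωB97M-V/def2-TZVP//B3LYP-D3(BJ)/def2-SVP in the gas phase goes with the longer C8-C7 distance at the transition state.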